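Question: for the shift of the methoxy group in `[H]/N=[C:6]([O:2]C)/[C:3](C)=[CH:9]/C>>C[O:2][CH:9](C)[C:3](C)=[C:6]=N`, what did a forecast from the structures alone say about the barrier, the two changing bonds to oxygen and the position of the transition state, and what does the calculation give on each point?

The forecaster could see the two drawn structures, the bonds that change, the level of theory and the medium. It could see no energy, no length and no bond order. The structures say this much. In the reactant `[H]/N=[C:6]([O:2]C)/[C:3](C)=[CH:9]/C` the methoxy oxygen O2 sits on C6, which carries a double bond to nitrogen and a single bond to C3. C3 bears a methyl group and is doubly bonded to C9, which bears a methyl group and a hydrogen. In the product `C[O:2][CH:9](C)[C:3](C)=[C:6]=N` the oxygen sits on C9. O2-C6 breaks and C9-O2 forms. C9-C3 drops to a single bond, and C3-C6 rises to a double bond, so that C6 now carries two double bonds, one to C3 and one to nitrogen. The reacting atoms O2, C6, C3 and C9 form a ring of four atoms at the transition state.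

The forecaster reasoned that the oxygen would have to bridge C6 and C9 across the three-carbon unit, with both partial bonds stretched. It thought the geometry awkward and the orbital situation unfavourable for a thermal shift of this kind, and it expected only partial relief from a second lone pair on the oxygen. The methyl groups on C3 and C9 and the lone pair on nitrogen were expected to help only slightly. From this the forecaster concluded that the barrier should be high. The forecaster judged the product with its cumulated double bonds to be less stable than the conjugated reactant, and it inferred that the step should cost energy. A transition state lying late on the path and looking like the product was therefore expected. For the lengths, the forecaster pictured both bonds to oxygen as strongly stretched, and it expected them to be close to each other in length.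

Now the calculation, starting with the geometry of the four-membered ring. The forming bond comes out with a C9-O2 distance of 1.86 Å at the transition state, against a C9-O2 distance of 1.41 Å at the product end of the path. On this length, the blind forecast of 1.95 Å for C9-O2 at the transition state is 0.09 Å longer than the calculated value and counts as a hit. The breaking bond starts from an O2-C6 distance of 1.36 Å at the reactant end of the path and reaches an O2-C6 distance of 1.73 Å at the transition state. The forecast of 1.92 Å for O2-C6 is 0.19 Å longer than the calculated value. Set side by side, O2-C6 at the transition state, 1.73 Å, is shorter than C9-O2, 1.86 Å.

The next question is how far each bond has changed at that point. For what follows, the bond orders are of Wiberg's kind, in the IAO basis and the charges are IAO charges, at B3LYP-D3(BJ)/def2-SVP. The optimised saddle point has a bond order of 0.49 for C9-O2 at the transition state and a bond order of 0.53 for O2-C6. The carbon frame shows a bond order of 1.24 for C9-C3 and a bond order of 1.38 for C3-C6. In terms of progress, C9-O2 has covered 51% of the way to its product bond order, and O2-C6 has covered 49% of the way to its product bond order. On average the two forming and breaking bonds stand at 50% of their change in bond order. As to where the saddle point lies on the path, the blind forecast that the transition state would be late does not hold: the transition state is central.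

The energies remain. For them, the level is ωB97M-V/def2-TZVP//B3LYP-D3(BJ)/def2-SVP in the gas phase and the energies are given in electronic energy, unless something else is named; a barrier is counted from the minimum at the reactant end of the path. Between its two ends the step has a 20.5 kcal/mol reaction energy in electronic energy between the minima at the two ends of the path at ωB97M-V/def2-TZVP//B3LYP-D3(BJ)/def2-SVP in the gas phase. The climb to the four-membered ring is a barrier in electronic energy above the minimum at the reactant end of the path at ωB97M-V/def2-TZVP//B3LYP-D3(BJ)/def2-SVP in the gas phase that comes to 71.2 kcal/mol. Regarding this height, the blind forecast of 43.0 kcal/mol for the barrier in electronic energy above the minimum at the reactant end of the path at ωB97M-V/def2-TZVP//B3LYP-D3(BJ)/def2-SVP in the gas phase lies 28.2 kcal/mol under the calculated value.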